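The question: which bonds change in the step `C/[N:5]=[C:6](\C)[O:7][c:8]1cccc(-c2ncco2)c1>>C[N:5]([C:6](C)=[O:7])[c:8]1cccc(-c2ncco2)c1`, and how high is its barrier?

C8-N5 has to be made and C8-O7 has to be broken. Two further bonds change order: O7-C6 rises to a double bond and C6-N5 drops to a single bond.

The drawn structures show what this means. In the reactant, an imidate, N5 carries a methyl group and is doubly bonded to C6. C6 carries another methyl group and is singly bonded to O7, and O7 links C6 to C8, a carbon of a six-membered aryl ring. That ring also carries an oxazole, a five-membered ring, at the position meta to C8. The oxazole is attached through its carbon that stands between its nitrogen and its oxygen.

In the product, C8 is bonded to N5, which now holds three carbons: the methyl carbon, C6 and C8. O7 has C6 as its sole neighbour, and C6 bears O7, N5 and its methyl group, so the product is a tertiary amide.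

O7 and N5 are both bonded to C6, so the aryl group passes from one end of a three-atom unit to the other, and C8 is the atom that changes partner. Neither side carries a formal charge, and no atom enters or leaves, so the step is an isomerisation. Each methyl group stays on its atom, and no hydrogen changes its partner. Within the aryl ring no bond changes, and none within the oxazole; what C8 exchanges is its one bond outside the ring.

The height of the barrier to this exchange is a matter for the calculation.

Each number in a solvent rests on single points at the gas-phase geometries, in electronic energy at B3LYP-D3(BJ)/def2-SVP, and is set against the gas phase; the barrier is counted from the minimum at the reactant end of the path; up to 0.5 kcal/mol counts as about the same. For this step the calculation finds a barrier of 40.4 kcal/mol in the gas phase. The conductor-like model lowers the barrier by 3.0 kcal/mol in acetonitrile and lowers it by 1.6 kcal/mol in toluene. SMD lowers the barrier by 3.5 kcal/mol in acetonitrile and lowers it by 2.0 kcal/mol in toluene. Which of the two continuum models is used, the conductor-like one or SMD, moves the barrier by no more than 0.5 kcal/mol for either solvent. The charges are IAO charges.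

The labelled atoms are N5, the nitrogen bearing a methyl group; C6, the carbon between that nitrogen and the oxygen; O7, that oxygen; and C8, the aryl ring carbon: at them C8-N5 forms, C8-O7 breaks, O7-C6 rises to a double bond and C6-N5 drops to a single bond.

At the transition state the labelled atoms bear about as much charge, signs aside, as at the reactant end of the path. Of every 100 steps computed alike whose labelled atoms bear about as much charge, signs aside, at the transition state, acetonitrile in the conductor-like model lowers the barrier in 46, leaves it about the same in 36 and raises it in 18: this step is one of the 46 with the lower barrier; in SMD acetonitrile lowers this step's barrier.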